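Look at what sits on the reacting atoms in `COC(=O)[c:8]1c(=O)o[cH:3][cH:6][cH:9]1.C/[CH:1]=[CH:5]/CO>>COC(=O)[C@:8]12C(=O)O[C@H:3]([CH:6]=[CH:9]1)[C@@H:1](C)[C@@H:5]2CO`. One partner is a six-membered ring. C8 carries the ester group and has the ring carbonyl carbon as a neighbour, while C3 is bonded to the ring oxygen. C6 and C9 link C3 to C8 along the carbon side of the ring. The other partner is an open-chain alkene: C1 carries a methyl group, C5 carries a hydroxymethyl group, and the two share the double bond. Which bonds form? C8-C5 and C3-C1. In the drawn product, C5-C1, C3-C6 and C8-C9 drop to single bonds and C9-C6 rises to a double bond. There C8 has four carbon neighbours: the ester carbon, the ring carbonyl carbon, C9 and C5.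

The step drawn here, read from left to right, is a Diels-Alder reaction of a 2-pyrone with an alkene.

What would you expect from these structures alone? The forecaster reasoned that an electron-poor ring and a plain alkene would make a weak electronic match. It reasoned that the ring would also have to give up its stabilization, and it judged that the barrier would carry that cost. The forecaster expected C3-C1 to change ahead of C8-C5, since C8 would become quaternary and would bear both the ester and the ring carbonyl. The forecaster expected the diene orbital to be most developed at C3, the ring carbon next to oxygen. The forecaster expected the transition state to stand midway between the two ends, since the ring would lose its special character while the alkene would distort only mildly. The forecaster expected one stage, with a single descent to the adduct and no intermediate.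

Now walk the path with me. What follows is electronic energy at B3LYP-D3(BJ)/def2-SVP in the gas phase wherever nothing else is named, with each barrier counted from the complex of the two partners. By bond order is meant the Wiberg bond order in the IAO basis. Keep your eye on C8-C5 and C3-C1: at 1% of the stretch of the path in which the bonds change the electronic energy at B3LYP-D3(BJ)/def2-SVP in the gas phase is 11.8 kcal/mol above the complex of the two partners, with C8-C5 at 2.75 Å (bond order 0.04), C3-C1 at 2.65 Å (0.06).

Where does the transition state lie? The transition state lies at 46% of the stretch of the path in which the bonds change. The blind forecast that the transition state would be central does not hold: judged by how far the bond changes have come, the transition state is early.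

How high is that point? Its height comes out as a 25.2 kcal/mol barrier in electronic energy above the complex of the two partners at ωB97M-V/def2-TZVP//B3LYP-D3(BJ)/def2-SVP in the gas phase. The path's own profile carries a 24.6 kcal/mol barrier in electronic energy above the complex of the two partners at B3LYP-D3(BJ)/def2-SVP in the gas phase. The blind forecast of 27.0 kcal/mol for the barrier in electronic energy above the complex of the two partners at B3LYP-D3(BJ)/def2-SVP in the gas phase came out 2.4 kcal/mol too high.

Do C3-C1 and C8-C5 change together or one after the other? The blind forecast that C3-C1 would change before C8-C5 along the path has the numbers leaning its way: they put C3-C1 ahead, though not by enough on every measure for a firm call.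

And the shape of the path? The forecast that the path would run in one stage holds: along the path the bonds change in one stage.

Look again at C8-C5 and C3-C1: at 74% of the stretch of the path in which the bonds change the electronic energy at B3LYP-D3(BJ)/def2-SVP in the gas phase is 11.2 kcal/mol above the complex of the two partners, with C8-C5 at 2.10 Å (bond order 0.63), C3-C1 at 1.73 Å (0.84). The point at 74% of that stretch is not the path's end: its energy stands 27.8 kcal/mol above the minimum at the product end of the path. The calculation gives a reaction energy of -16.6 kcal/mol in electronic energy between the minima at the two ends of the path at B3LYP-D3(BJ)/def2-SVP in the gas phase. With the geometries unchanged, a better level, ωB97M-V/def2-TZVP, gives this step a reaction energy of -26.4 kcal/mol.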